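How high is the barrier of this step, and is there just one number for it?

Look first at the groups on the reacting atoms as drawn: `C[CH:6]=[N+:8]=[N-:1].C/[CH:4]=[CH:9]/C1CCC1>>C[C@@H:6]1[N:8]=[N:1][C@H:9](C2CCC2)[C@H:4]1C`. C6 carries a methyl group and is bonded to N8, with N1 at the end of the chain. C4 carries a methyl group and C9 a cyclobutyl group. Two bonds form, C6-C4 and N1-C9. C4-C9 drops to a single bond, and C6-N8 drops to a single bond.

As drawn, from left to right, this step is a 1,3-dipolar cycloaddition of a diazo compound to an alkene.

The forecaster reasoned that a diazo compound would react fastest with an electron-poor alkene. It judged this alkene to be unactivated. It expected the alkyl groups on C4 and C9 and the methyl group on C6 to push the barrier up. It reasoned that two new sigma bonds in place of pi bonds would make the step strongly exothermic.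

There is one saddle point, but it can be quoted as several correct numbers. Let us fix a convention: what follows is electronic energy at ωB97M-V/def2-TZVP on geometries from B3LYP-D3(BJ)/def2-SVP in the gas phase, with each barrier counted from the separated molecules, wherever nothing else is named. The calculation arrives at a 15.7 kcal/mol barrier at ωB97M-V/def2-TZVP//B3LYP-D3(BJ)/def2-SVP in the gas phase, in electronic energy, above the separated molecules. The blind forecast of 23.0 kcal/mol for the barrier in electronic energy above the separated molecules at ωB97M-V/def2-TZVP//B3LYP-D3(BJ)/def2-SVP in the gas phase came out 7.3 kcal/mol too high.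

Now change the kind of energy. Including the zero-point energy, the step shows a 17.1 kcal/mol barrier at ωB97M-V/def2-TZVP//B3LYP-D3(BJ)/def2-SVP in the gas phase, in electronic energy with zero-point energy, above the separated molecules. Enthalpy gives a 16.3 kcal/mol barrier at ωB97M-V/def2-TZVP//B3LYP-D3(BJ)/def2-SVP in the gas phase, in enthalpy, above the separated molecules. Harmonic free energy brings a 30.1 kcal/mol barrier at ωB97M-V/def2-TZVP//B3LYP-D3(BJ)/def2-SVP in the gas phase, in free energy (harmonic, 1 atm), above the separated molecules.

Grimme's treatment of low modes places each vibration's entropy between that of a harmonic oscillator and that of a free rotor, closer to the rotor the softer the vibration, while zero-point energy and enthalpy stay harmonic. Treated that way, the step has a 30.5 kcal/mol barrier at ωB97M-V/def2-TZVP//B3LYP-D3(BJ)/def2-SVP in the gas phase, in free energy (low modes after Grimme, 1 atm), above the separated molecules. Changing the standard state as well gives a 28.6 kcal/mol barrier at ωB97M-V/def2-TZVP//B3LYP-D3(BJ)/def2-SVP in the gas phase, in free energy (low modes after Grimme, 1 M), above the separated molecules.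

Next, keep the geometries and change the level of theory. With the saddle point and the minima on both sides kept as optimised at B3LYP-D3(BJ)/def2-SVP, the barrier in electronic energy above the separated molecules in the gas phase comes to 12.1 kcal/mol at B3LYP-D3(BJ)/def2-SVP, 10.8 kcal/mol at B3LYP-D3(BJ)/6-31G(d), 11.7 kcal/mol at PBE0-D3(BJ)/def2-SVP, 15.0 kcal/mol at ωB97X-D/def2-SVP and 15.7 kcal/mol at ωB97M-V/def2-TZVP.

Solvent comes last. For acetonitrile, going from the gas phase to the SMD (solvation model based on density) continuum model of acetonitrile at B3LYP-D3(BJ)/def2-SVP, in electronic energy, moves the barrier, counted from the separated molecules, by 0.3 kcal/mol: the two values count as about the same. For toluene, going from the gas phase to the SMD (solvation model based on density) continuum model of toluene at B3LYP-D3(BJ)/def2-SVP, in electronic energy, moves the barrier, counted from the separated molecules, by 0.5 kcal/mol: the two values count as about the same.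

Where does the step lead? The path ends on a reaction energy of -37.5 kcal/mol at ωB97M-V/def2-TZVP//B3LYP-D3(BJ)/def2-SVP in the gas phase, in electronic energy, between the minima at the two ends of the path. The blind forecast of -36.0 kcal/mol for the reaction energy in electronic energy between the separate, relaxed molecules of the two sides at ωB97M-V/def2-TZVP//B3LYP-D3(BJ)/def2-SVP in the gas phase came out 6.4 kcal/mol too high.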